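On seeing the two structures, the forecaster thought of a thermal ring closure in which two carbon-carbon double bonds would join into a four-membered ring. The forecaster pictured a single transition state with the two new bonds unequally developed. It reasoned that the carbonyl carbon of the cumulated system should begin bonding well before the second contact does.

What do the drawn structures fix? The reaction is `C=C[CH:2]=[C:4]=O.CCO[CH:1]=[CH2:3]>>C=C[C@@H:2]1[C:4](=O)[C@@H:1](OCC)[CH2:3]1`. C4-C1 forms and C2-C3 forms. The product `C=C[C@H:2]1[CH2:3][C@H:1](OCC)[C:4]1=O` has a ring of four carbon atoms, with the carbonyl group, the ethoxy group and the vinyl group attached to it. For the names used below, partner A is `C=C[CH:2]=[C:4]=O`, which bears C2 and C4, and partner B is `[CH2:3]=[CH:1]OCC`, which bears C1 and C3.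

What would the substituents do? The forecaster reasoned that the ethoxy group should make the unsubstituted methylene end the natural nucleophilic terminus of its double bond. It reasoned that the oxygen would be best placed to steady positive charge on the carbon that bears it. Here that oxygen-bearing carbon joins the carbonyl carbon, so the forecaster expected the usual stabilisation of charge to be missing. The forecaster argued that the vinyl group would not make its carbon a good electrophilic partner for the methylene end either.

What followed for the guesses? The forecaster expected a raised barrier compared with the alternative pairing. It expected a geometry less lopsided than in a typical reaction of this kind, with the bond to the carbonyl carbon advanced and the other contact still open but not extremely long. The forecaster judged that the transition state should be central, since it thought one bond would be developed and the other only beginning.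

Now to the optimised saddle point, beginning with the bond to the carbonyl carbon. It has a C4-C1 distance of 1.69 Å at the transition state. The forecast of 2.05 Å for C4-C1 was 0.36 Å too long.

How wide is the other contact? The same structure shows a C2-C3 distance of 2.53 Å. On this distance, the forecast of 2.45 Å for C2-C3 was 0.08 Å too short, which counts as a hit.

How far have the bonds come? For what comes next, the bond orders are of Wiberg's kind, in the IAO basis and the charges are IAO charges, at B3LYP-D3(BJ)/def2-SVP. By that count C4-C1 has made 73% of its change in bond order at the transition state, while C2-C3 has made 29% of its change in bond order. The vibration that carries the system across has a single imaginary frequency of 227i cm-1, and of the stretching of the two forming bonds in the imaginary mode, C4-C1 makes up 70%. Over both bonds, the two forming bonds have made 51% of their change in bond order on average at the transition state. As to where the saddle point lies on the way, the blind forecast that the transition state would be central holds: this is a central transition state.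

Which way does charge move between the molecules? At the saddle point partner B has given up 0.21 e of charge at the transition state. Among the frontier orbitals, the gap from the HOMO of partner A to the LUMO of partner B at B3LYP-D3(BJ)/def2-SVP, 6.8 eV, is larger than the gap from the HOMO of partner B to the LUMO of partner A at B3LYP-D3(BJ)/def2-SVP, 4.7 eV.

How high is the climb? A convention is needed here: energies are given in electronic energy at ωB97M-V/def2-TZVP//B3LYP-D3(BJ)/def2-SVP in the gas phase, unless something else is named, and a barrier is counted from the complex of the two partners. Splitting the climb from the free molecules into its parts, the 34.1 kcal/mol of electronic energy to distort partner A, the 15.8 kcal/mol of electronic energy to distort partner B and the electronic interaction energy of -28.8 kcal/mol between them add up to the barrier of 21.1 kcal/mol in electronic energy above the separated molecules at B3LYP-D3(BJ)/def2-SVP in the gas phase. From the complex, the geometry's own method gives a 23.3 kcal/mol barrier in electronic energy above the complex of the two partners at B3LYP-D3(BJ)/def2-SVP in the gas phase. One caution: in a basis of this size each partner borrows the other's basis functions once the two are close, which lowers the complex and the transition state by a few kcal/mol against the separated molecules (basis-set superposition). The path ends with a reaction energy in electronic energy between the minima at the two ends of the path at ωB97M-V/def2-TZVP//B3LYP-D3(BJ)/def2-SVP in the gas phase that comes to -18.0 kcal/mol. With the larger basis set the calculation arrives at a 28.4 kcal/mol barrier in electronic energy above the complex of the two partners at ωB97M-V/def2-TZVP//B3LYP-D3(BJ)/def2-SVP in the gas phase. The blind forecast of 22.0 kcal/mol for the barrier in electronic energy above the complex of the two partners at ωB97M-V/def2-TZVP//B3LYP-D3(BJ)/def2-SVP in the gas phase was 6.4 kcal/mol too low.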